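Which bonds have to be made and broken in `Cl[C:2](=[CH2:7])[CH:4]=[O:5].C1[CH:3]=[CH:9]1>>Cl[C:2]1=[CH:4][O:5][C@H:9]2C[C@H:3]2[CH2:7]1`, with C7, C3, O5 and C9 as the atoms that meet?

The step drawn here, read from left to right, is a hetero-Diels-Alder reaction of a heterodiene with an alkene.

Two bonds form: C7-C3 and O5-C9. No bond breaks; four bonds change their order.

What are the two molecules? The heterodiene `[CH2:7]=[C:2](Cl)[CH:4]=[O:5]` is a chain of three carbons ending in oxygen: O5 is doubly bonded to C4, C4 is singly bonded to C2, and C2 is doubly bonded to C7. C4 is an aldehyde carbon and bears one hydrogen, C2 bears the chlorine, and C7 is a methylene end. The alkene `[CH:9]1=[CH:3]C1` is a three-membered carbon ring. C3 and C9 share its double bond and each bears one hydrogen; the third ring atom is a methylene carbon, and none of its bonds changes.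

Which bonds change their order? Along the heterodiene, C7-C2 drops to a single bond, C2-C4 rises to a double bond, and C4-O5 drops to a single bond. In the alkene, C3-C9 drops to a single bond.

What shape does the transition state have? In the calculation it is endo, and at that saddle point the reacting atoms form a ring of six atoms.

What is new in the product? `Cl[C:2]1=[CH:4][O:5][C@H:9]2C[C@H:3]2[CH2:7]1` holds a new six-membered ring of one oxygen and five carbons, fused along C3-C9 to the three-membered ring, which stays. C2 keeps the chlorine and carries the new double bond to C4, O5 is now an ether oxygen linking C4 to C9, and C7 is a ring methylene between C2 and C3.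

Both barriers are electronic energies in the gas phase, counted from the separated molecules, on geometries from B3LYP-D3(BJ)/def2-SVP. From B3LYP/def2-SVP to B3LYP-D3(BJ)/def2-SVP this step's barrier goes from 11.7 kcal/mol to 4.6 kcal/mol: by -7.1 kcal/mol. For that change the class's median is -7.4 kcal/mol over 153 steps computed alike; eight of ten lie between -8.5 kcal/mol and -6.5 kcal/mol; this step lies inside that span. For a next step of this class computed alike: add the class's median to the barrier at B3LYP/def2-SVP and allow for 1.1 kcal/mol: so near the sum came to the barrier at B3LYP-D3(BJ)/def2-SVP in eight of ten or more of these steps. For this step too the sum came within the allowance: 4.3 kcal/mol, 0.3 kcal/mol from its barrier at B3LYP-D3(BJ)/def2-SVP.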